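In `CC(C)(C)[C:4]([N:9](C)[SiH3:2])=[O:6]>>CC(C)(C)/[C:4](=[N:9]\C)[O:6][SiH3:2]`, the bond to be made is Si2-O6 and the bond to be broken is Si2-N9. The step drawn here, read from left to right, is a 1,3-shift of a silyl group from nitrogen to oxygen. The reactant `C[N:9]([SiH3:2])[C:4](=[O:6])C(C)(C)C` is an amide: C4 carries a tert-butyl group, a double bond to O6 and a single bond to N9. The product `C/[N:9]=[C:4](/[O:6][SiH3:2])C(C)(C)C` is a silyl imidate, in which O6 links C4 to the silyl group. On the product side, C4-O6 drops to a single bond and N9-C4 rises to a double bond. Si2 bears three hydrogens and is the one silicon atom in each structure. In the reactant, N9 has three neighbours: C4, Si2 and a methyl carbon. In the product, N9 has two neighbours, C4 and that methyl carbon, and O6 has two neighbours, C4 and Si2. O6 has one neighbour in the reactant, C4. The two levels differ in how the energy is computed, not in the structures: the geometries are those of B3LYP-D3(BJ)/def2-SVP; by reaction energy is meant the difference between the reactant and the product, each at its lowest located minimum; electronic energies in the gas phase are used throughout. This step's reaction energy reads 4.6 kcal/mol at B3LYP/def2-SVP and 5.6 kcal/mol at B3LYP-D3(BJ)/def2-SVP; that is a shift of +1.0 kcal/mol. Within the class, over 198 counted steps, the median shift is +1.9 kcal/mol, with eight of ten between +1.0 kcal/mol and +3.6 kcal/mol; among those counted, this step lies at the lower end of that span. For a further step of this class, add 1.9 kcal/mol to the value at B3LYP/def2-SVP, and the result estimates that step's reaction energy at B3LYP-D3(BJ)/def2-SVP, with a margin of 1.7 kcal/mol (how far that span reaches from its median); it is the shift's spread that the margin measures: how near either level comes to the true value is another matter. For this step the rule yields 4.6 kcal/mol plus 1.9 kcal/mol, that is 6.5 kcal/mol; the calculation at B3LYP-D3(BJ)/def2-SVP has 5.6 kcal/mol; the two values lie 0.9 kcal/mol apart, inside the margin.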